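The bonds to be made and broken in `COC(OC)[CH2:8][C:4]Cl>>COC(OC)/[CH:8]=[CH:4]\Cl` are H8-C4, which forms, and H8-C8, which breaks. C8-C4 rises to a double bond in the same step. C4 carries the chlorine and C8 carries the dimethoxymethyl group, and the partner reaction `COc1ccc([CH2:8][C:4][Cl:6])cc1>>COc1ccc(/[CH:8]=[CH:4]\[Cl:6])cc1` differs in this group alone, with the 4-methoxyphenyl group in its place. The dimethoxymethyl group is one carbon bearing a hydrogen and two methoxy groups; the 4-methoxyphenyl group is a six-membered ring bearing one methoxy group. Either group stands directly on C8, the atom at which H8-C8 is lost, and one bond away from C4, where H8-C4 forms.

Two questions are open. What does the exchange of the group do to the barrier? And where does H8 stand between C8 and C4 at each transition state?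

What follows is electronic energy at ωB97M-V/def2-TZVP on geometries from B3LYP-D3(BJ)/def2-SVP in the gas phase, with each barrier counted from the reactant at its lowest located minimum, wherever nothing else is named. In the calculation, going from the dimethoxymethyl member to the 4-methoxyphenyl member lowers the barrier in electronic energy above the reactant at its lowest located minimum at ωB97M-V/def2-TZVP//B3LYP-D3(BJ)/def2-SVP in the gas phase by 2.2 kcal/mol, from 11.5 kcal/mol to 9.3 kcal/mol.

The varied group sits on C8, and the bond to look at next is the one that breaks there. For this bond, H8-C8 at the transition state of the dimethoxymethyl member, 1.30 Å, is longer than that bond at the transition state of the 4-methoxyphenyl member, 1.25 Å. The other partner of the hydrogen is C4, at the far end of the new bond, and here H8-C4 at the transition state of the dimethoxymethyl member, 1.33 Å, is shorter than that bond at the transition state of the 4-methoxyphenyl member, 1.42 Å.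

Distances give the position of H8; bond orders give a second view of the same two bonds. By bond order is meant the Wiberg bond order in the IAO basis, at B3LYP-D3(BJ)/def2-SVP. How far has each bond travelled on its way from reactant to product? For the bond that breaks, the share of its change in bond order that H8-C8 has made at the transition state of the 4-methoxyphenyl member, 39%, is smaller than that at the transition state of the dimethoxymethyl member, 47%. For the bond that forms, the share of its change in bond order that H8-C4 has made at the transition state of the dimethoxymethyl member, 45%, is larger than that at the transition state of the 4-methoxyphenyl member, 35%.

Within each member, the two distances to H8 can also be set against one another. H8-C4 at the transition state of the dimethoxymethyl member, 1.33 Å, and H8-C8, 1.30 Å, are about the same, whereas H8-C8 at the transition state of the 4-methoxyphenyl member, 1.25 Å, is shorter than H8-C4, 1.42 Å. As for the place of each saddle point on its path, the transition state of the dimethoxymethyl member is central, and the transition state of the 4-methoxyphenyl member is early.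

Each path ends at the drawn alkene with chlorine and hydrogen on C4. For this end of the step, the reaction energy in electronic energy between the reactant and the product, each at its lowest located minimum at ωB97M-V/def2-TZVP//B3LYP-D3(BJ)/def2-SVP in the gas phase for the 4-methoxyphenyl member, -59.6 kcal/mol, is lower than that for the dimethoxymethyl member, -57.4 kcal/mol.

Does the barrier go along with the H8-C4 distance at the transition state?

In this pair the lower barrier in electronic energy above the reactant at its lowest located minimum at ωB97M-V/def2-TZVP//B3LYP-D3(BJ)/def2-SVP in the gas phase goes with the longer H8-C4 distance at the transition state.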